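The question is which bonds change between which atoms in this step, and how its computed barrier stands within its class. In `CN=[C:1]=[N:3]C` the reacting carbon C1 is the central carbon of the carbodiimide, double-bonded to N3 and to a second nitrogen, and each of these two nitrogens carries one methyl group. In `COc1ccc([C:8](=[O:5])[OH:9])cc1` the carboxyl carbon C8 holds the carbonyl oxygen O5 and the hydroxyl oxygen O9, with H9 on O9; its third neighbour is a benzene ring that bears a methoxy group para to the carboxyl group. The product side is `C/N=[C:1](/[NH:3]C)[O:5][C:8](c1ccc(OC)cc1)=[O:9]`. The step drawn here, read from left to right, is an addition of a carboxylic acid to a carbodiimide over a ring of six, giving the O-acylisourea.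

Two bonds form and one breaks. H9 passes from O9 to N3: the O9-H9 bond breaks and the N3-H9 bond forms. O5 attaches to C1, and C1-O5 is the new bond between the two molecules. N3-C1 drops to a single bond, and N3 carries its methyl group and the former H9 in the product. In the acid part, O5-C8 drops to a single bond and C8-O9 rises to a double bond. O9 is the carbonyl oxygen of the product, and O5 links C8 to C1.

Every structure stays as optimised in the gas phase; a solvent model changes the energy alone; every barrier here is an electronic energy at B3LYP-D3(BJ)/def2-SVP; each barrier stands above the separated molecules. From a conductor-like polarizable continuum model of acetonitrile to the SMD (solvation model based on density) continuum model of acetonitrile this step's barrier goes from 3.8 kcal/mol to 4.8 kcal/mol; the shift with the change of model is +1.0 kcal/mol. In the class as counted, 47 steps, the median of the shifts is +0.9 kcal/mol, and +0.6 kcal/mol to +1.2 kcal/mol is the span of eight in ten; this step belongs to those counted and lies within that span. For a further step that belongs to this class, the class's rule gives that step's barrier in the SMD model of acetonitrile as the one in the conductor-like model of acetonitrile plus 0.9 kcal/mol, the margin being 0.3 kcal/mol, the span's greatest distance from the median; the margin is as wide as the shift scatters in the class and says nothing of a model's accuracy. On the present step 3.8 kcal/mol plus 0.9 kcal/mol comes out at 4.7 kcal/mol, beside 4.8 kcal/mol computed in the SMD model of acetonitrile; the gap, 0.1 kcal/mol, lies inside the margin; with nothing added the gap would be 1.0 kcal/mol. On the same geometries the more reliable ωB97M-V/def2-TZVP puts this step's gas-phase barrier 5.8 kcal/mol higher than B3LYP-D3(BJ)/def2-SVP does.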